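At the reactant end of the path, before any bond has started to change, there is a single molecule, a formate ester whose alcohol part is a two-carbon chain on a benzene ring that also carries an acetyl group: `CC(=O)c1ccc(CCOC=O)cc1`. With the reacting atoms labelled, the step as drawn runs `CC(=O)c1ccc([CH2:2][CH2:3][O:7][CH:5]=[O:4])cc1>>CC(=O)c1ccc([CH:2]=[CH2:3])cc1.[O:7]=[CH:5][OH:4]`. As drawn, from left to right, this step is an ester pyrolysis (syn elimination of an acid from a carboxylic or carbonic ester). Take the substrate apart from the ring outward. The acetyl group stands para to the chain on the benzene ring, and it carries none of the named atoms. C2 is the chain carbon bonded to the ring, a benzylic methylene, so its neighbours are the aryl group, C3 and two hydrogens, one of which is H2. C3 is a methylene too, bonded to C2, to the ester oxygen O7 and to two hydrogens. O7 is bonded to C5, the formyl carbon, which bears one hydrogen and no carbon group at all, and C5 carries the carbonyl oxygen O4. Neither C2 nor C3 bears an alkyl branch. Now the bonds. The hydrogen H2 moves from C2 to O4: H2-C2 breaks and H2-O4 forms. C3-O7 breaks as well, which parts the chain from the ester oxygen. That makes one bond formed and two broken. The remaining three bonds change order. C2-C3 rises to a double bond, which gives the vinyl group of `[CH2:3]=[CH:2]c1ccc(C(C)=O)cc1`, with the acetyl group still in place on the ring. O7-C5 rises to a double bond and C5-O4 drops to a single bond. The two oxygens have swapped jobs: O4, the carbonyl oxygen of the ester, ends as the hydroxyl oxygen of formic acid, `[O:7]=[CH:5][OH:4]`, and O7, the ester oxygen, ends as its carbonyl oxygen. The formyl hydrogen on C5 stays on C5 from end to end. One molecule goes in and two come out. At the saddle point the reacting atoms H2, C2, C3, O7, C5 and O4 form a ring of six atoms. Counted from the minimum at the reactant end of the path, the energies are electronic, at B3LYP-D3(BJ)/def2-SVP in the gas phase; how far a bond has come is measured by the share made of its change in Wiberg bond order from end to end of the path. The step has a barrier of 44.0 kcal/mol and a reaction energy of +8.1 kcal/mol. The saddle point has H2-O4 at 1.25 Å (bond order 0.41), H2-C2 at 1.38 Å (bond order 0.40) and C3-O7 at 1.90 Å (bond order 0.45). On the mean the three forming and breaking bonds have come 54% of their way at the saddle point; the 208 steps of its class computed alike show a median of 53%, eight of ten between 50% and 55%: this step lies at the upper edge of that span, within a point of its end. Of these steps the half with a reaction energy of +8.8 kcal/mol or under has its saddle points at a median of 52%, the other half at 53%: within a point of each other: in this class the two halves do not part; this step is of the less uphill half. Three classes computed alike, in the order of their median reaction energies, each with that median and with the median of how far the bonds have come at its saddle points: 342 steps of the kind an intramolecular Diels-Alder reaction: -36.4 kcal/mol, 35%; 617 steps of the kind a hetero-Diels-Alder reaction of a diene with a heterodienophile: -15.4 kcal/mol, 43%; this step's own class, 208 steps: +8.8 kcal/mol, 53%. Eight of ten or more of the steps of this step's class keep within 3 points of its median; allow for as much on a next step of the class.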